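`C[c:5]1[n:3][n:9][n:6](-c2cccc(-c3ccco3)c2)[n:8]1`

The ring of the reactant has five atoms: one carbon, C5, and four nitrogens, N3, N9, N6 and N8. A methyl group sits on C5, and C5 is flanked by N3 and N8. An aryl ring sits on N6, between N9 and N8, and that ring carries a furyl group in the meta position. The step as drawn is `C[c:5]1[n:3][n:9][n:6](-c2cccc(-c3ccco3)c2)[n:8]1>>C[C:5]#[N+:8][N-:6]c1cccc(-c2ccco2)c1.[N:3]#[N:9]`. As drawn, from left to right, this step is a loss of dinitrogen from a 2,5-disubstituted tetrazole to a nitrile imine. C5-N3 and N6-N9 break, and N3 leaves with N9 as dinitrogen. In the drawn product, the chain of C5, N8 and N6 keeps the methyl group and the aryl ring at its two ends, with a formal positive charge on N8 and a formal negative charge on N6.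

From the structures one would expect the loss of two ring bonds at once to be costly. The forecaster reasoned that the departing dinitrogen would have little of its triple-bond strength at the saddle point. The forecaster assumed that this cleavage would need strong heating. It judged the methyl group a poor stabilizer of the developing dipole. The forecaster expected the aryl group to help by delocalizing the negative charge. It thought the furyl group a spectator. It concluded that these substituents should lower the barrier slightly. The forecaster reasoned that the ring should lie below the dipole and dinitrogen, and that the reaction should be uphill. It expected the release of dinitrogen to offset much of that cost. The forecaster expected the aryl conjugation to shrink the gap further.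

For the numbers that follow, energies are given in electronic energy at ωB97M-V/def2-TZVP//B3LYP-D3(BJ)/def2-SVP in the gas phase, unless something else is named, and a barrier is counted from the minimum at the reactant end of the path. The calculation puts the step at a barrier in electronic energy above the minimum at the reactant end of the path at ωB97M-V/def2-TZVP//B3LYP-D3(BJ)/def2-SVP in the gas phase that comes to 46.9 kcal/mol. On the height of the climb, the blind forecast of 41.0 kcal/mol for the barrier in electronic energy above the minimum at the reactant end of the path at ωB97M-V/def2-TZVP//B3LYP-D3(BJ)/def2-SVP in the gas phase was 5.9 kcal/mol too low.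

The other kinds of energy come next. The first is a barrier in electronic energy with zero-point energy above the minimum at the reactant end of the path at ωB97M-V/def2-TZVP//B3LYP-D3(BJ)/def2-SVP in the gas phase that comes to 43.3 kcal/mol, and going from electronic energy to electronic energy with zero-point energy at B3LYP-D3(BJ)/def2-SVP in the gas phase lowers the barrier, counted from the minimum at the reactant end of the path, by 3.6 kcal/mol. Then comes a barrier in enthalpy above the minimum at the reactant end of the path at ωB97M-V/def2-TZVP//B3LYP-D3(BJ)/def2-SVP in the gas phase that comes to 43.9 kcal/mol, and going from electronic energy to enthalpy at B3LYP-D3(BJ)/def2-SVP in the gas phase lowers the barrier, counted from the minimum at the reactant end of the path, by 3.0 kcal/mol. The free energy of activation is the difference in Gibbs free energy between the saddle point and the reactant minimum, the quantity that enters a rate through transition state theory. The step has a barrier in free energy (harmonic, 1 atm) above the minimum at the reactant end of the path at ωB97M-V/def2-TZVP//B3LYP-D3(BJ)/def2-SVP in the gas phase that comes to 43.2 kcal/mol, and going from electronic energy to free energy (harmonic, 1 atm) at B3LYP-D3(BJ)/def2-SVP in the gas phase lowers the barrier, counted from the minimum at the reactant end of the path, by 3.6 kcal/mol. The treatment of the low modes brings a barrier in free energy (low modes after Grimme, 1 atm) above the minimum at the reactant end of the path at ωB97M-V/def2-TZVP//B3LYP-D3(BJ)/def2-SVP in the gas phase that comes to 42.9 kcal/mol, and going from electronic energy to free energy (low modes after Grimme, 1 atm) at B3LYP-D3(BJ)/def2-SVP in the gas phase lowers the barrier, counted from the minimum at the reactant end of the path, by 3.9 kcal/mol. The standard state comes next, with a barrier in free energy (harmonic, 1 M) above the minimum at the reactant end of the path at ωB97M-V/def2-TZVP//B3LYP-D3(BJ)/def2-SVP in the gas phase that comes to 43.2 kcal/mol and a barrier in free energy (low modes after Grimme, 1 M) above the minimum at the reactant end of the path at ωB97M-V/def2-TZVP//B3LYP-D3(BJ)/def2-SVP in the gas phase that comes to 42.9 kcal/mol.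

Across the levels of theory, the barrier in electronic energy above the minimum at the reactant end of the path in the gas phase, always with the saddle point and the minima on both sides as optimised at B3LYP-D3(BJ)/def2-SVP, comes to 39.4 kcal/mol at B3LYP-D3(BJ)/def2-SVP, 45.6 kcal/mol at PBE0-D3(BJ)/def2-TZVP, 50.0 kcal/mol at ωB97X-D/def2-SVP and 46.9 kcal/mol at ωB97M-V/def2-TZVP. Against the geometry's own level, in electronic energy in the gas phase, the change from B3LYP-D3(BJ)/def2-SVP to PBE0-D3(BJ)/def2-TZVP//B3LYP-D3(BJ)/def2-SVP raises the barrier, counted from the minimum at the reactant end of the path, by 6.2 kcal/mol. Likewise, in electronic energy in the gas phase, the change from B3LYP-D3(BJ)/def2-SVP to ωB97X-D/def2-SVP//B3LYP-D3(BJ)/def2-SVP raises the barrier, counted from the minimum at the reactant end of the path, by 10.6 kcal/mol.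

The step ends with a reaction energy in electronic energy between the minima at the two ends of the path at B3LYP-D3(BJ)/def2-SVP in the gas phase that comes to 18.7 kcal/mol. The calculation finds a reaction energy in electronic energy between the minima at the two ends of the path at ωB97M-V/def2-TZVP//B3LYP-D3(BJ)/def2-SVP in the gas phase that comes to 20.5 kcal/mol. The blind forecast of 24.0 kcal/mol for the reaction energy in electronic energy between the minima at the two ends of the path at ωB97M-V/def2-TZVP//B3LYP-D3(BJ)/def2-SVP in the gas phase was 3.5 kcal/mol too high.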